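Two bonds have to be made in `O=[C:9]=[CH:5]Br.Fc1cc(F)cc([CH:1]=[O:7])c1>>O=[C:9]1[C@@H:5](Br)[C@H:1](c2cc(F)cc(F)c2)[O:7]1`: C5-C1 and C9-O7. Nothing has to be broken outright. C5-C9 drops to a single bond, and C1-O7 drops to a single bond.

Look at what each starting material brings. `O=[C:9]=[CH:5]Br` is bromoketene: C9 carries its outer oxygen through one double bond and is joined to C5 through another, and C5 carries one hydrogen and the bromine. `[O:7]=[CH:1]c1cc(F)cc(F)c1` is an aldehyde: C1 carries one hydrogen, the double bond to O7 and a benzene ring with two fluorines, each meta to the ring carbon that bears C1. Each molecule offers a pair of doubly bonded atoms, and the pairs join end to end: C5 to C1, and C9 to O7.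

Now read across the arrow. C9 keeps its outer oxygen as a carbonyl and now holds C5 and O7 as single-bonded neighbours. C5 keeps its hydrogen and bromine and now holds C1. C1 keeps its hydrogen and its aryl group and stays bonded to O7. The product `O=[C:9]1[O:7][C@@H:1](c2cc(F)cc(F)c2)[C@@H:5]1Br` is a four-membered ring of three carbons and one oxygen, a beta-lactone. C5 and C1 are stereocentres in the product as drawn, and the bromine and the aryl group stand on neighbouring ring carbons. The carbon-bromine bond and both carbon-fluorine bonds stay as they are, and the aryl ring is simply carried along on C1. Both new bonds belong to the same step, and that step has one saddle point. How high is the barrier to reach it?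

Each number in a solvent rests on single points at the gas-phase geometries, in electronic energy at B3LYP-D3(BJ)/def2-SVP, and is set against the gas phase; the barrier is counted from the complex of the two partners; up to 0.5 kcal/mol counts as about the same. The calculation gives this step a barrier of 18.7 kcal/mol in the gas phase. The conductor-like model lowers the barrier by 4.0 kcal/mol in acetonitrile and lowers it by 2.0 kcal/mol in toluene. SMD lowers the barrier by 4.8 kcal/mol in acetonitrile and lowers it by 2.2 kcal/mol in toluene. The two continuum models part most for acetonitrile: SMD gives a barrier 0.8 kcal/mol lower than the conductor-like model. The ring as drawn in the product runs C9, C5, C1, O7 and back to C9. By charge is meant the IAO charge. The labelled atoms are C9 and C5 of the bromoketene and C1 and O7 of the aldehyde: C5-C1 and C9-O7 form, C5-C9 drops to a single bond, and C1-O7 drops to a single bond. Signs aside, the labelled atoms bear 0.16 e less charge at the transition state than at the reactant end of the path. Of every 100 steps computed alike whose labelled atoms bear over 0.10 e less charge, signs aside, at the transition state, acetonitrile in the conductor-like model lowers the barrier in 31, leaves it about the same in 35 and raises it in 34: this step is one of the 31 with the lower barrier; in SMD acetonitrile lowers this step's barrier.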